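`C[C:5]#[N+:6][S-:1].CC(C)(C)[C:9]#[CH:8]>>CC(C)(C)[c:9]1[c:5](C)[n:6][s:1][cH:8]1`

`Fc1c(F)c(F)c([C:5]#[N+:6][S-:1])c(F)c1F.CC(C)(C)[C:9]#[CH:8]>>CC(C)(C)[c:9]1[c:5](-c2c(F)c(F)c(F)c(F)c2F)[n:6][s:1][cH:8]1`

Each of the two reactions drawn here, read from left to right, is a 1,3-dipolar cycloaddition of a nitrile sulfide to an alkyne.

What stays the same in both reactions is the alkyne, tert-butylacetylene, and the three-atom chain of the nitrile sulfide. The alkyne carries a hydrogen on its terminal carbon C8 and the tert-butyl group on its inner carbon C9. The chain runs from C5 through N6 to S1, with a triple bond between C5 and N6, a formal positive charge on N6 and a formal negative charge on S1. In the methyl member and in the pentafluorophenyl member alike, two bonds form: C5-C9 joins one end of the chain to the substituted alkyne carbon, and S1-C8 joins the other end to the terminal one. No bond breaks as drawn. The C5-N6 and C9-C8 triple bonds of the reactants stand as ring bonds in the product. The one group that is changed sits on C5, directly on an atom of the new C5-C9 bond: a methyl group in the methyl member, and in the pentafluorophenyl member a benzene ring bearing five fluorine atoms, attached to C5 through its sixth ring carbon. Each product is an isothiazole, a five-membered ring of sulfur, nitrogen and three carbons. In it, the tert-butyl group stands on C9, the varied group on C5 and the hydrogen on C8, with C5 and C9 as neighbours.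

At 1.0 kcal/mol or less a gap counts as too close to call; either member's barrier starts from the separated molecules; the numbers compared are electronic energies in the gas phase; the geometries come from B3LYP-D3(BJ)/def2-SVP for both levels.

At B3LYP-D3(BJ)/def2-SVP, the methyl member has a barrier of 12.2 kcal/mol and the pentafluorophenyl member one of 10.2 kcal/mol: the pentafluorophenyl member has the lower one, by 2.0 kcal/mol.

The methyl member's barrier stands at 16.6 kcal/mol and the pentafluorophenyl member's at 13.6 kcal/mol at ωB97M-V/def2-TZVP: the two lie 3.0 kcal/mol apart, and the pentafluorophenyl member has the lower barrier.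

Going from B3LYP-D3(BJ)/def2-SVP to ωB97M-V/def2-TZVP, the barrier of the methyl member moves by +4.4 kcal/mol, that of the pentafluorophenyl member by +3.4 kcal/mol; the pentafluorophenyl member's barrier less the methyl member's makes a gap of -2.0 kcal/mol before the change and of -3.0 kcal/mol after, a move of 1.0 kcal/mol.

Taking the counted pairs of the class together, 312 pairs of 247 reactions, 3.8 kcal/mol is the median size of a barrier's move and 0.3 kcal/mol that of a gap's; eight of ten gaps move by 0.7 kcal/mol or less; where the gap is called at B3LYP-D3(BJ)/def2-SVP, in 99 pairs, the order holds at ωB97M-V/def2-TZVP in 84, turns in none and is too close to call in 15; this pair is one of those counted.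

As for a further pair of this class, the gap at ωB97M-V/def2-TZVP is usually found within 0.7 kcal/mol of the gap at B3LYP-D3(BJ)/def2-SVP; the barriers themselves move at least twice as far: 3.8 kcal/mol in the median against 0.3 kcal/mol; these numbers leave aside how near either level comes to the truth.

This pair's gap moves by 1.0 kcal/mol, beyond the 0.7 kcal/mol that eight of ten keep; the pentafluorophenyl member has the lower barrier at B3LYP-D3(BJ)/def2-SVP and at ωB97M-V/def2-TZVP alike: the order holds.

How often such an estimate holds was counted on some computed cases of the class; for further cases it may hold less often.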